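`COC(=O)Oc1ccc(-[c:7]2[n:1][n:2][n:8](C)[n:4]2)cc1`

As drawn, C7 carries a benzene ring and N8 carries a methyl group, and these two ring atoms stand on either side of N4: `COC(=O)Oc1ccc(-[c:7]2[n:1][n:2][n:8](C)[n:4]2)cc1>>COC(=O)Oc1ccc([C:7]#[N+:4][N-:8]C)cc1.[N:1]#[N:2]`. The step drawn here, read from left to right, is a loss of dinitrogen from a 2-substituted tetrazole to a nitrile imine.

The reactant, `COC(=O)Oc1ccc(-[c:7]2[n:1][n:2][n:8](C)[n:4]2)cc1`, contains a five-membered ring of one carbon and four nitrogens. Its atoms run in the order C7, N1, N2, N8, N4, with N4 bonded back to C7. The methyl group is the one substituent on a ring nitrogen; N1, N2 and N4 carry none. At the para position, across the benzene ring from C7, stands an oxygen atom that links the ring to a carbonyl carbon, and this carbon also bears a methoxy group. The reactant is drawn with no formal charges.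

The product side holds two separate molecules. One is `[N:1]#[N:2]`, dinitrogen, with a triple bond between N1 and N2. The other, `C[N-:8][N+:4]#[C:7]c1ccc(OC(=O)OC)cc1`, is the nitrile imine, an open chain of C7, N4 and N8. In this chain C7 and N4 are joined by a triple bond, N4 bears a formal positive charge and N8 a formal negative charge. Two bonds break: C7-N1 and N8-N2. No pair of atoms that stands apart in the reactant is bonded on the product side. Of the four ring nitrogens, N1 and N2 end up in dinitrogen, N4 and N8 in the nitrile imine.

A reaction energy is the difference between the separate, relaxed molecules of the two sides; both levels are run on one set of geometries, from B3LYP-D3(BJ)/def2-SVP; the energies are electronic, in the gas phase. This step's reaction energy is 24.4 kcal/mol at B3LYP/def2-SVP and 28.2 kcal/mol at B3LYP-D3(BJ)/def2-SVP; the shift is +3.8 kcal/mol. For this class (274 counted steps), shifts run from +2.9 kcal/mol to +4.3 kcal/mol in eight cases of ten, with a median of +3.6 kcal/mol; this step is among those counted and lies inside that span. For a further step in this class, add 3.6 kcal/mol to its reaction energy at B3LYP/def2-SVP to estimate the one at B3LYP-D3(BJ)/def2-SVP, with a margin of 0.7 kcal/mol (how far that span reaches from its median); that margin is on the change of level alone. For this step the rule yields 24.4 kcal/mol plus 3.6 kcal/mol, that is 28.0 kcal/mol; the calculation at B3LYP-D3(BJ)/def2-SVP has 28.2 kcal/mol; the difference, 0.2 kcal/mol, is inside the margin.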